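What comes off this bridged lactone, and which bonds differ between the two sides of the step?

Begin with the drawing, `COC(=O)[C@:9]12C[C@](C)(CO)[C@H:6]([CH:5]=[CH:2]1)[O:1][C:4]2=O>>COC(=O)[C:9]1=[CH:2][CH:5]=[CH:6][C@@](C)(CO)C1.O=[C:4]=[O:1]`, and with the groups on the labelled atoms. C9 bears the ester group, whose oxygen carries a methyl group, and also a ring methylene. C6 bears one hydrogen and stands next to the ring carbon that holds a methyl group and a hydroxymethyl group.

As drawn, from left to right, this step is a retro-Diels-Alder loss of carbon dioxide from the bicyclic adduct of a 2-pyrone and an alkene.

On the left stands one molecule, `COC(=O)[C@:9]12[CH:2]=[CH:5][C@H:6]([O:1][C:4]1=O)[C@@](C)(CO)C2`. Three bridges of two atoms each join C9 and C6. One bridge is the lactone unit, in which C4 carries the carbonyl oxygen and is bonded to O1. Another is the double bond between C2 and C5. The remaining bridge is the ring methylene and the carbon with the methyl and hydroxymethyl groups.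

On the right stand two molecules: `COC(=O)C1=CC=C[C@@](C)(CO)C1`, a ring of six carbon atoms with two double bonds, and carbon dioxide, `O=C=O`.

Two bonds break: C9-C4 and C6-O1. C9-C2 rises to a double bond, and C5-C6 rises to a double bond, while C2-C5 drops to a single bond. In the small molecule, O1-C4 rises to a double bond, so C4 ends up with two doubly bonded oxygens. On the product side C9 has three neighbours: the ester carbon, the ring methylene and C2. C6 has C5, its hydrogen and the carbon with the methyl and hydroxymethyl groups.

Reaction energies are differences between the separate, relaxed molecules of the two sides; both levels are run on one set of geometries, from B3LYP-D3(BJ)/def2-SVP; the energies are electronic, in the gas phase. For this step the calculation gives a reaction energy of -9.0 kcal/mol at B3LYP-D3(BJ)/def2-SVP and of -16.2 kcal/mol at B3LYP-D3(BJ)/def2-TZVP; the shift is -7.2 kcal/mol. Within the class, over 384 counted steps, the shift has a median of -6.7 kcal/mol, eight of ten from -7.5 kcal/mol to -6.2 kcal/mol; this step is among those counted and lies inside that span. For a further step of this class, the estimate of the reaction energy at B3LYP-D3(BJ)/def2-TZVP is the value at B3LYP-D3(BJ)/def2-SVP less 6.7 kcal/mol, usually to within 0.8 kcal/mol, that span's farthest reach from its median; that margin is on the change of level alone. On this step: -9.0 kcal/mol less 6.7 kcal/mol gives -15.7 kcal/mol; at B3LYP-D3(BJ)/def2-TZVP the calculation gives -16.2 kcal/mol, a gap of 0.5 kcal/mol, inside the margin.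

How often such an estimate holds was counted on some computed cases of the class; for further cases it may hold less often.

For steps of this kind the more reliable ωB97M-V/def2-TZVP puts the reaction energy about 8 kcal/mol higher than B3LYP-D3(BJ)/def2-TZVP does, which would make it about -8 kcal/mol for this step.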